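The drawn reaction is `O=[N+]([O-])c1ccccc1OC[CH2:7][S:9]C(N[C@@H]1C(OCC1)=O)=S.c1cc2c(cc1)C([N:8]([O:5])C2=O)=O>>[S:9]([CH:7]COc1ccccc1[N+]([O-])=O)C(=S)N[C@H]1CCOC1=O.C1(c2ccccc2C([N:8]1[OH:5])=O)=O`. In the substrate, C7 carries H7 and one further hydrogen. C7 is bonded to S9, and S9 is joined to a carbon that bears a double bond to sulfur. On its other side, C7 is joined to a methylene group whose oxygen links it to a benzene ring with a nitro group. In the phthalimide oxyl, O5 is the radical centre and sits on N8, the nitrogen of a five-membered ring with two carbonyl groups. As drawn, C7-H7 breaks and H7-O5 forms. In the product, C7 is the radical carbon and O5 carries the former H7.

Read left to right, the step is a hydrogen atom transfer to the phthalimide N-oxyl radical.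

The forecaster was shown the structures, the bonds that change, the method and the questions, but no number. The forecaster pictured O5 as an electrophilic oxygen-centred radical meeting a fairly electron-rich carbon-hydrogen bond. The forecaster reasoned that the lone pair of S9 should stabilise the developing radical at C7. It reasoned that the thiocarbonyl group would draw some of that density away. The forecaster expected the aryloxy-bearing methylene beside C7 to withdraw electron density and to offset part of the help from sulfur. The forecaster expected a moderate intrinsic barrier for this oxyl radical at C7-H7. It reasoned that the attraction between the partners would bring no benefit to a barrier counted from the bound pair. From these points the forecaster concluded on one figure for the barrier.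

For the geometry, the forecaster reasoned that the carbon-hydrogen bond being broken should be somewhat stronger than the oxygen-hydrogen bond formed. That should place the transition state a little toward the product side, with H7 somewhat closer to O5 in absolute distance. From that picture the forecaster guessed a length for each of the two bonds.

OrbMol v2 (a neural network potential) provided both geometries and energies. The potential was trained to match ωB97M-V with def2-TZVPD. Electronic energies were corrected by a small network trained on related steps at the potential's target DFT level. The zero is the complex of the two partners, in gas-phase electronic energy.

Across the whole step the calculation yields an energy of reaction of 15.2 kcal/mol from the first minimum to the last, the products staying together as one complex. This step has a barrier that comes to 31.7 kcal/mol; the blind guess of 11.0 kcal/mol for the barrier turned out 20.7 kcal/mol too low. The start is one located arrangement of the partners, in one conformer, which need not be the lowest.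

Geometry comes next. The substrate side shows S9-C7 measuring 1.80 Å at the start of the path, S9-C7 measuring 1.75 Å at the saddle point and S9-C7 measuring 1.70 Å in the path's last minimum. The oxyl side shows N8-O5 of length 1.25 Å in the path's first minimum, N8-O5 measuring 1.32 Å at the saddle and N8-O5 measuring 1.36 Å at the path's product end.

For the hydrogen on oxygen, the computation gives H7-O5 measuring 0.98 Å at the path's end. Beside that stands H7-O5 measuring 1.22 Å at the saddle; the guess of 1.21 Å for H7-O5 lay 0.01 Å too short. For the hydrogen on carbon, the optimised structure has C7-H7 at 1.09 Å in the path's first minimum. Next comes C7-H7 measuring 1.31 Å at the transition state; the guess of 1.31 Å for C7-H7 proved right to the printed digit. Electronic energies include no zero-point energy, and a hydrogen moves in this step. The drawing leaves out a hydrogen bond from the former H7 to a nitro oxygen, present at the end.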